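On seeing `CCC[N:8]1C[C@H:9]1[CH3:7]` beside `CCC[N+:8]1([CH3:7])C[CH-:9]1`, the forecaster thought of a shift of the methyl group from a ring carbon onto the ring nitrogen next to it. The whole step is `CCC[N:8]1C[C@H:9]1[CH3:7]>>CCC[N+:8]1([CH3:7])C[CH-:9]1`. Read off the drawings, N8-C7 forms and C9-C7 breaks. The three reacting atoms make a ring of three at the saddle point, the propyl group on N8 is drawn alike on both sides, and the product carries a formal positive charge on N8 and a formal negative charge on C9.

What has to be known to guess a barrier from this alone? The forecaster reasoned that a product with opposite formal charges on neighbouring ring atoms should lie high above the reactant. It reasoned that the methyl carbon would bridge C9 and N8 with partial bonds to both, and that it would have nothing of its own to steady such a bridge. The forecaster argued that the negative charge building on C9 would get no help from its neighbours. The forecaster held that the lone pair on nitrogen would be used up in the new bond, so that the positive charge would stay where it arises. From these points the forecaster concluded that the barrier should be very large.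

What has to be known for the geometry? The forecaster inferred that a saddle point before so costly a product should look like that product. It expected the breaking bond to be stretched long, and it expected the forming bond to be already close to its final length. The forecaster judged that the transition state would be late.

Now the lengths. For the breaking bond, the calculation gives C9-C7 measuring 1.51 Å in the reactant as the data set optimised it. For the forming bond, it gives N8-C7 measuring 1.47 Å in the product as the data set optimised it. Between these two pictures stands the saddle point, where the calculation gives 1.81 Å for N8-C7 and 2.04 Å for C9-C7 at the transition state. It has a single imaginary frequency of 714i cm-1.

How far has each bond changed there? A length alone does not say, and a definition is needed: by bond order is meant the Wiberg bond order in the IAO basis, by charge the IAO charge, at B3LYP-D3(BJ)/def2-SVP on the data set's geometries. The calculation gives a bond order of 0.56 for N8-C7 at the transition state and a bond order of 0.41 for C9-C7. On the share of each: N8-C7 has made 57% of its change in bond order, and C9-C7 has made 61% of its change in bond order. Set side by side, at the transition state, C9-C7 and N8-C7 are about equally far along. Where does the charge sit? The calculation gives a charge of -0.02 e on C9 in the reactant as the data set optimised it and a charge of -0.32 e on C9 at the transition state.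

How high is all this? A convention comes before any energy: what follows is enthalpy at B97-D3/def2-mSVP in the gas phase wherever nothing else is named, with each barrier counted from the reactant as the data set optimised it. The energies at B97-D3/def2-mSVP are those of the data set of Grambow, Pattanaik and Green; the set checked that the motion of the imaginary mode fits the bonds that change and reports no path followed down from the saddle point; bond orders, charges and any energy named at B3LYP-D3(BJ)/def2-SVP are ours, on the data set's geometries. The calculation gives a reaction energy of 55.4 kcal/mol in enthalpy at B97-D3/def2-mSVP in the gas phase (between the two sides as the data set optimised them). For the forward step it gives a barrier of 100.7 kcal/mol in enthalpy at B97-D3/def2-mSVP in the gas phase (above the reactant as the data set optimised it). The way back has a 45.3 kcal/mol reverse barrier in enthalpy at B97-D3/def2-mSVP in the gas phase (above the product as the data set optimised it).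

The verdicts, item by item. On the height: the blind forecast of 75.0 kcal/mol for the barrier in enthalpy at B97-D3/def2-mSVP in the gas phase (above the reactant as the data set optimised it) came out 25.7 kcal/mol too low. On the forming bond: the blind forecast of 1.90 Å for N8-C7 at the transition state came out 0.09 Å too long, which counts as a hit. On the breaking bond: the forecast of 2.15 Å for C9-C7 came out 0.11 Å too long, which counts as a hit. On the look of the saddle point: the blind forecast that the transition state would be late does not hold: the transition state is central.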